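Start with the groups: in `C/[CH:8]=[CH:9]/[CH:4]=[CH2:5].C/[N:6]=[CH:2]/c1ccncc1>>C[C@H:8]1[CH:9]=[CH:4][CH2:5][N:6](C)[C@@H:2]1c1ccncc1`, a methyl group stands on C8 and C5 is a bare methylene end, while N6 bears a methyl group and C2 bears a pyridine ring. Which bonds must form? C8-C2 forms and C5-N6 forms, so a six-membered ring closes. C9-C4 rises to a double bond. C8-C9, C4-C5 and C2-N6 each drop to a single bond. As drawn, from left to right, this step is a hetero-Diels-Alder reaction of a diene with a heterodienophile.

How high should the climb be? The forecaster reasoned that the methyl group on N6 gave the imine no activation. It thought the methyl group on C8 would help the diene only weakly. The pyridine ring should help somewhat by pulling electron density from C2. The forecaster concluded that the barrier would be that of an unactivated imine. And the energy released? The forecaster reasoned that trading two pi bonds for two sigma bonds would release energy. It expected part of that gain to be lost to the conjugation of both partners and to a weak carbon-nitrogen sigma bond.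

Now turn to the calculation. Energies are given in electronic energy at ωB97M-V/def2-TZVP//B3LYP-D3(BJ)/def2-SVP in the gas phase and a barrier is counted from the separated molecules, unless something else is named. For this step you get a 23.2 kcal/mol barrier above the separated molecules, in electronic energy at ωB97M-V/def2-TZVP//B3LYP-D3(BJ)/def2-SVP in the gas phase. The blind forecast of 27.0 kcal/mol for the barrier in electronic energy above the separated molecules at ωB97M-V/def2-TZVP//B3LYP-D3(BJ)/def2-SVP in the gas phase proved 3.8 kcal/mol too high.

What does zero-point energy bring? It is the energy of vibration that a molecule keeps even in its lowest state. With that term in the count, the climb comes to a 25.3 kcal/mol barrier above the separated molecules, in electronic energy with zero-point energy at ωB97M-V/def2-TZVP//B3LYP-D3(BJ)/def2-SVP in the gas phase. For enthalpy you read a 24.4 kcal/mol barrier above the separated molecules, in enthalpy at ωB97M-V/def2-TZVP//B3LYP-D3(BJ)/def2-SVP in the gas phase. Free energy brings you to a 38.8 kcal/mol barrier above the separated molecules, in free energy (harmonic, 1 atm) at ωB97M-V/def2-TZVP//B3LYP-D3(BJ)/def2-SVP in the gas phase. Treat the low modes another way and you find a 39.5 kcal/mol barrier above the separated molecules, in free energy (low modes after Grimme, 1 atm) at ωB97M-V/def2-TZVP//B3LYP-D3(BJ)/def2-SVP in the gas phase. Another standard state gives a 37.6 kcal/mol barrier above the separated molecules, in free energy (low modes after Grimme, 1 M) at ωB97M-V/def2-TZVP//B3LYP-D3(BJ)/def2-SVP in the gas phase. The harmonic count with that state gives a 37.0 kcal/mol barrier above the separated molecules, in free energy (harmonic, 1 M) at ωB97M-V/def2-TZVP//B3LYP-D3(BJ)/def2-SVP in the gas phase.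

Every barrier so far starts from the separated molecules. What if you count from the complex of the two partners? That minimum at the reactant end of the path gives a 25.0 kcal/mol barrier above the complex of the two partners, in electronic energy at ωB97M-V/def2-TZVP//B3LYP-D3(BJ)/def2-SVP in the gas phase. In free energy, the same start gives a 29.0 kcal/mol barrier above the complex of the two partners, in free energy (low modes after Grimme, 1 M) at ωB97M-V/def2-TZVP//B3LYP-D3(BJ)/def2-SVP in the gas phase.

Where does the step lead? The step has a -29.8 kcal/mol reaction energy between the minima at the two ends of the path, in electronic energy at ωB97M-V/def2-TZVP//B3LYP-D3(BJ)/def2-SVP in the gas phase. The calculation also has a -25.7 kcal/mol reaction energy between the minima at the two ends of the path, in electronic energy at B3LYP-D3(BJ)/def2-SVP in the gas phase. The two sides have a -31.6 kcal/mol reaction energy between the separate, relaxed molecules of the two sides, in electronic energy at ωB97M-V/def2-TZVP//B3LYP-D3(BJ)/def2-SVP in the gas phase. The blind forecast of -26.0 kcal/mol for the reaction energy in electronic energy between the separate, relaxed molecules of the two sides at ωB97M-V/def2-TZVP//B3LYP-D3(BJ)/def2-SVP in the gas phase proved 5.6 kcal/mol too high.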